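`C/[C:8](=[CH:9]\N)[CH2:5][C:1](N)=O`

C1-C9 has to form and C5-C1 has to break in the step `C/[C:8](=[CH:9]\N)[CH2:5][C:1](N)=O>>C[C:8]([CH:9](N)[C:1](N)=O)=[CH2:5]`. Its class: steps of two public data sets, computed anew, in which bonds between the same elements form, break and change their order in the same pattern.

The reactant is an open-chain primary amide that also holds an enamine unit at the far end of its chain. Its carbon backbone runs C1, C5, C8, C9, with a methyl group as a branch on C8. C1 is the amide carbon: it carries a doubly bonded oxygen and an amino group, and its one carbon neighbour is C5. C5 is a methylene carbon, the link between C1 and C8. C8 bears the methyl group and no hydrogen, and it is joined to C5 by a single bond and to C9 by a double bond. C9 carries one hydrogen and an amino group of its own. Neither drawn molecule contains a ring.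

In this step C5-C1 breaks and C1-C9 forms, so the amide carbon exchanges one carbon partner for another. C8-C9 drops to a single bond, and C5-C8 rises to a double bond. No hydrogen changes its atom, and C1 keeps its oxygen and its amino group. What is new in the product is a terminal methylene group, C5, doubly bonded to C8, and a saturated carbon, C9, which now bears hydrogen, the amino group, C8 and the amide carbon C1. The reacting atoms are C1, C5, C8 and C9, and at the saddle point they form a ring of four atoms.

Counted from the minimum at the reactant end of the path: electronic energies, gas phase, geometries from B3LYP-D3(BJ)/def2-SVP throughout. The barrier of this step: 80.8 kcal/mol at M06-2X/def2-TZVP; 81.1 kcal/mol at ωB97M-V/def2-TZVP; the move, +0.3 kcal/mol. Over 808 steps of the class, computed alike, that change has a median of +0.4 kcal/mol; its middle eight tenths run from -1.1 kcal/mol to +2.2 kcal/mol: this step lies inside that span. The class's median move, +0.4 kcal/mol, is small: what counts on a next step of this class computed alike is the allowance: the barrier at M06-2X/def2-TZVP with the median added came within 1.8 kcal/mol of the barrier at ωB97M-V/def2-TZVP in eight of ten or more of these steps. For this step too the sum came within the allowance: 81.2 kcal/mol, 0.1 kcal/mol from its barrier at ωB97M-V/def2-TZVP; taken as it is, the barrier at M06-2X/def2-TZVP misses that at ωB97M-V/def2-TZVP by 0.3 kcal/mol; this step is itself among the 808 steps counted.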